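`c1ccc(-[c:8]2nc[cH:6][n:4][n:1]2)cc1.C[C:3]#[C:2]Br`

A phenyl group sits on C8 of the triazine `c1ccc(-[c:8]2nc[cH:6][n:4][n:1]2)cc1` and a hydrogen on C6; in the alkyne `C[C:3]#[C:2]Br` a bromine sits on C2 and a methyl group on C3. The reaction as drawn is `c1ccc(-[c:8]2nc[cH:6][n:4][n:1]2)cc1.C[C:3]#[C:2]Br>>C[c:3]1[cH:6]cn[c:8](-c2ccccc2)[c:2]1Br.[N:4]#[N:1]`. The step drawn here, read from left to right, is a Diels-Alder reaction of a triazine or pyridazine with an alkyne in which dinitrogen leaves in the same kinetic step. From the saddle point the path followed at this level leads down to the aromatic ring and dinitrogen and passes the bicyclic adduct's geometry without stopping at a minimum. Round the triazine ring, six-membered with three nitrogen atoms, the sequence is C8, N1, N4, C6, then an unlabelled carbon bearing hydrogen and an unlabelled nitrogen bonded back to C8. C8 and C6 stand opposite each other across this ring, and the bonded pair N1 and N4 lies between them on one side. The alkyne contributes its two triple-bonded carbons, C2 and C3, and neither carries hydrogen. Two carbon-carbon bonds form: C8-C2, which joins the phenyl-bearing carbon to the bromine-bearing one, and C6-C3, which joins the ring carbon bearing hydrogen to the methyl-bearing one. Two bonds of the triazine ring break, C8-N1 and N4-C6. N1 and N4 leave as `N#N`, a molecule with a triple bond between those two atoms. What is new in `C[c:3]1[cH:6]cn[c:8](-c2ccccc2)[c:2]1Br` is a six-membered pyridine ring with one nitrogen, the unlabelled one, in which C2-C3, the triple bond of the alkyne, has become a ring bond, and in which C8 bears the phenyl group, C2 the bromine, C3 the methyl group and C6 hydrogen. One level throughout, B3LYP-D3(BJ)/def2-SVP, geometries and harmonic frequencies included; 298.15 K, ideal gases at 1 atm each; in this class two molecules meet at the saddle point; each barrier is taken from the separated molecules. Zero-point energy, thermal enthalpy and entropy all change on the way up; the first two changes, and minus the temperature times the third, make the electronic barrier a free energy of activation. This step has an electronic barrier of 21.0 kcal/mol; in free energy it stands at 34.2 kcal/mol: a correction of +13.2 kcal/mol. +13.1 kcal/mol is the entropy term by itself: where two molecules moved and turned freely, one unit does so at the saddle point, and the rest has become vibration. 40 steps of the class are counted: their median correction is +13.8 kcal/mol, and four of five run from +12.2 kcal/mol to +14.7 kcal/mol; this step's correction lies inside that range. For a further step of the class: its electronic barrier plus 13.8 kcal/mol, margin 1.6 kcal/mol: enough in at least four of five counted steps. Here: 34.8 kcal/mol by the sum, 34.2 kcal/mol by the calculation: 0.6 kcal/mol apart, inside the margin.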